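In `C/[N:9]=[C:3](\c1ccc(C#N)cc1)[O:1][C:7](C)=O>>C[N:9]([C:3](c1ccc(C#N)cc1)=[O:1])[C:7](C)=O`, the bond N9-C7 has to be made and the bond O1-C7 has to be broken. The step drawn here, read from left to right, is a Mumm rearrangement. The reactant is an isoimide, an open chain in which O1 links two carbons, C3 and C7. C3 is double-bonded to N9 and single-bonded to O1, and it bears a phenyl ring with a cyano group in the para position. N9 carries a methyl group and has C3 as its other neighbour. C7 is an acetyl carbon: a methyl group, a doubly bonded unlabelled oxygen and O1 complete its set of neighbours. The product is an open-chain imide, in which N9 stands between C3 and C7 and carries the methyl group as its third substituent. This molecule has two carbonyl groups: one is made up of C3 and O1, the other of C7 and the unlabelled oxygen. On the product side the N9-C7 bond is new and the O1-C7 bond is gone: C7 passes from O1 to N9, the two ends of the three-atom chain that runs through C3. Within that chain, C3-O1 rises to a double bond and C3-N9 drops to a single bond. The energies are electronic, in the gas phase; a reaction energy is the difference between the reactant and the product, each at its lowest located minimum; one set of geometries, optimised at B3LYP-D3(BJ)/def2-SVP, serves both levels. The reaction energy of this step is -18.3 kcal/mol at B3LYP-D3(BJ)/def2-SVP, -15.8 kcal/mol at B3LYP-D3(BJ)/def2-TZVP: a shift of +2.5 kcal/mol. Within the class, over 147 counted steps, the median shift is +2.1 kcal/mol and eight of ten fall between +1.2 kcal/mol and +2.8 kcal/mol; this step is among those counted and lies inside that span. For a further step in this class, its reaction energy at B3LYP-D3(BJ)/def2-SVP plus 2.1 kcal/mol stands for the one at B3LYP-D3(BJ)/def2-TZVP; the margin is 0.9 kcal/mol (how far the span above reaches from its median); such a margin covers the move from one level to the other and says nothing of the error left at the second. Worked on this step, -18.3 kcal/mol plus 2.1 kcal/mol makes -16.2 kcal/mol; at B3LYP-D3(BJ)/def2-TZVP the calculation gives -15.8 kcal/mol, 0.4 kcal/mol away, inside the margin.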